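`Fc1cccc([N:1]=[N+:8]=[N-:7])c1.O=[N+]([O-])[CH:4]=[CH2:5]>>O=[N+]([O-])[C@H:4]1[N:7]=[N:8][N:1](c2cccc(F)c2)[CH2:5]1`

`Fc1cccc([N:1]=[N+:8]=[N-:7])c1.N#CC[CH:4]=[CH2:5]>>N#CC[C@H:4]1[N:7]=[N:8][N:1](c2cccc(F)c2)[CH2:5]1`

The pair shown is made of two reactions of a single class: from left to right as drawn, a 1,3-dipolar cycloaddition of an azide to an alkene each time.

The nitro member and the cyanomethyl member share one left-hand partner, the fluorophenyl azide, whose chain of three nitrogens runs from N1 on the aromatic ring through N8 to N7. The second partner on the left-hand side of each reaction is an alkene, in which the terminal methylene carbon C5 is doubly bonded to C4, and C4 carries one hydrogen and the varied group. The right-hand side of each reaction holds a single molecule with a five-membered ring of C4, N7, N8, N1 and C5. Two bonds are new there: N1-C5 and N7-C4, one at each end of the nitrogen chain. C4-C5 drops to a single bond. The double bond from the aryl-bearing nitrogen to the central nitrogen is drawn single on the right-hand side, and the formal charges of the azide are gone. No pair of atoms bonded on the left-hand side is drawn apart on the right-hand side. The one changed group stands on C4, an atom whose bonds change. In the nitro member, it is a nitro group bonded to C4 through its nitrogen. In the cyanomethyl member, it is a methylene carbon bonded to C4 and bearing a cyano group, whose carbon and nitrogen lie further off. On the left-hand side, the group sits on an alkene carbon; on the right-hand side, it sits on the ring carbon bonded to N7.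

Structures are not part of the comparison: reactants and products are those optimised at B3LYP-D3(BJ)/def2-SVP for both levels; either member's reaction energy is a difference between the separate, relaxed molecules of the two sides: right-hand side less left-hand side; two reaction energies within 1.0 kcal/mol of each other are too close to call; otherwise the more negative one is named as the lower; what is compared throughout is the electronic reaction energy in the gas phase.

The reaction energies at M06-2X/def2-TZVP are -26.0 kcal/mol (the nitro member) and -28.5 kcal/mol (the cyanomethyl member); the cyanomethyl member's reaction energy is the lower of the two, by 2.5 kcal/mol.

Taken at ωB97M-V/def2-TZVP, the reaction energy is -29.1 kcal/mol in the nitro member's case and -31.4 kcal/mol in the cyanomethyl member's; the difference comes to 2.3 kcal/mol, and the lower value belongs to the cyanomethyl member.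

Subtracting the nitro member's reaction energy from the cyanomethyl member's gives the energy of a formal exchange: the cyanomethyl member's reaction forwards, the nitro member's backwards.

On going from M06-2X/def2-TZVP to ωB97M-V/def2-TZVP the reaction energy of the nitro member shifts by -3.1 kcal/mol, the one of the cyanomethyl member by -2.9 kcal/mol; with its sign, the difference is -2.5 kcal/mol before and -2.3 kcal/mol after the change, 0.2 kcal/mol apart.

Within the class (490 counted pairs from 505 reactions), a pair's difference changes by a median of 0.2 kcal/mol, against 3.4 kcal/mol for a reaction energy alone, both as sizes; in eight pairs out of ten the change is 0.4 kcal/mol or less; of 333 pairs with a lower member at M06-2X/def2-TZVP, that member is still the lower at ωB97M-V/def2-TZVP in 317, the other one in none, and the call is too close in 16; this pair was itself counted.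

For one more pair from the class, take the difference at ωB97M-V/def2-TZVP to be its value at M06-2X/def2-TZVP: within 0.4 kcal/mol of that value eight times out of ten; of the 333 ranked pairs the ranking survives in 317; the 0.2 kcal/mol of a difference compares with 3.4 kcal/mol for a reaction energy on its own: at least double; the counts compare one setting with the other and give no verdict on either level.

In this pair the difference changes by 0.2 kcal/mol, within the rule's 0.4 kcal/mol; the ranking is the same both times: the cyanomethyl member lies lower at M06-2X/def2-TZVP and at ωB97M-V/def2-TZVP.

How often such an estimate holds was counted on some computed cases of the class; for further cases it may hold less often.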